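`N[C:9](CO[CH2:7]O)=[O:6]`

The bonds to make, C7-C9 and O6-H7, and the bond to break, C7-H7, are all there to read in `N[C:9](CO[CH2:7]O)=[O:6]>>N[C:9]1([OH:6])CO[CH:7]1O`. What is called its class here: steps of two public data sets, computed anew, whose bonds form, break and change in order between the same elements and in the same pattern as this one's. The starting material is a small open chain with a primary amide at one end and a hydroxyl group at the other. Start at the amide. The carbonyl carbon C9 carries O6 as its double-bonded oxygen, an amino group, and a methylene carbon. That methylene carbon is joined to an ether oxygen, and the ether oxygen is joined to C7. C7 bears four things: the ether oxygen, the hydroxyl group and two hydrogens, one of which is H7. Two atoms lie between C7 and C9 along the chain, the ether oxygen and the methylene carbon, and O6 carries no hydrogen in the starting material. Now the changes as drawn. H7 leaves C7 and goes to O6, and C7 takes C9 as a bonding partner in its place. In the same step C7-H7 breaks, O6-H7 forms, C7-C9 forms, and C9-O6 drops to a single bond. At the saddle point the reacting atoms C7, H7, O6 and C9 form a ring of four atoms. The amino group, the hydroxyl group on C7 and the ether oxygen stay attached where they were. The product, `N[C:9]1([OH:6])CO[CH:7]1O`, has a new ring of four atoms, made up of C7, the ether oxygen, the methylene carbon and C9. C9 now bears a hydroxyl group beside its amino group, and C7 bears its own hydroxyl group and one hydrogen. Electronic energies in the gas phase, barriers from the minimum at the reactant end of the path; both levels on geometries from B3LYP-D3(BJ)/def2-SVP. Between M06-2X/def2-TZVP and ωB97M-V/def2-TZVP this step's barrier moves by -2.1 kcal/mol: from 83.5 kcal/mol to 81.4 kcal/mol. Eight of ten of the 95 steps of its class computed alike show a move between -1.8 kcal/mol and +0.6 kcal/mol, with a median of -0.4 kcal/mol: this step lies under the lower end of that span. The class's median move, -0.4 kcal/mol, is small: what counts on a next step of this class computed alike is the allowance: the barrier at M06-2X/def2-TZVP with the median added came within 1.4 kcal/mol of the barrier at ωB97M-V/def2-TZVP in eight of ten or more of these steps. For this step the sum did not come within the allowance: 83.1 kcal/mol, 1.7 kcal/mol from its barrier at ωB97M-V/def2-TZVP; taken as it is, the barrier at M06-2X/def2-TZVP misses that at ωB97M-V/def2-TZVP by 2.1 kcal/mol; this step is itself among the 95 steps counted.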